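`C[N-:6][N+:8]#[C:9]C(F)(F)F.CC(C)[C:5](C)=[CH2:2]`

I see two bonds to make, C9-C5 and N6-C2, and none to break outright. I write the step down: `C[N-:6][N+:8]#[C:9]C(F)(F)F.CC(C)[C:5](C)=[CH2:2]>>CC(C)[C@@:5]1(C)[C:9](C(F)(F)F)=[N:8][N:6](C)[CH2:2]1`. As drawn, from left to right, this step is a 1,3-dipolar cycloaddition of a nitrile imine to an alkene.

Now the left side, atom by atom. The nitrile imine is `C[N-:6][N+:8]#[C:9]C(F)(F)F`. N6 carries a methyl group and the negative charge. N8 carries the positive charge and is triple-bonded to C9. C9 holds the trifluoromethyl group. That settles this molecule. The alkene is `CC(C)[C:5](C)=[CH2:2]`. C5 carries a methyl group and an isopropyl group. C2 is the methylene end of the double bond.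

Next, the right side: `CC(C)[C@@:5]1(C)[C:9](C(F)(F)F)=[N:8][N:6](C)[CH2:2]1`. I trace the ring. C5 is bonded to C9, C9 to N8, N8 to N6, N6 to C2, and C2 back to C5. That makes five ring atoms. C5-C2 drops to a single bond. C9-N8 is triple on the left and double on the right. N6 keeps its methyl group and now has three neighbours. C5 now has four carbon neighbours. The trifluoromethyl group stays on C9. Both formal charges are gone from the drawing. The bookkeeping is done, and I move on to the path.

I need energies and bond orders now. Here the level is B3LYP-D3(BJ)/def2-SVP in the gas phase, energies are told in electronic energy and a barrier is measured from the complex of the two partners, save where something else is named. By bond order is meant the Wiberg bond order in the IAO basis, by charge the IAO charge.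

I look at C9-C5 and N6-C2. The point at 25% of the stretch of the path in which the bonds change has an electronic energy at B3LYP-D3(BJ)/def2-SVP in the gas phase of 8.5 kcal/mol above the complex of the two partners, with 2.45 Å for C9-C5 (bond order 0.17), 2.49 Å for N6-C2 (0.16).

Where does the transition state lie? The transition state is reached at 32% of the stretch of the path in which the bonds change.

How much of their change in bond order have the two forming bonds made there? The two forming bonds have made 23% of their change in bond order at the transition state, on average: by that measure (under 40% early, over 60% late) it is early; where it lies on the way, in per cent of the stretch, is another measure.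

How high is the transition state? The climb comes out as an 8.8 kcal/mol barrier in electronic energy above the complex of the two partners at B3LYP-D3(BJ)/def2-SVP in the gas phase. Beside it stands a 12.0 kcal/mol barrier in electronic energy above the complex of the two partners at ωB97M-V/def2-TZVP//B3LYP-D3(BJ)/def2-SVP in the gas phase.

I go on along the path and read C9-C5 and N6-C2 once more. The point at 74% of the stretch of the path in which the bonds change has an electronic energy at B3LYP-D3(BJ)/def2-SVP in the gas phase of 13.6 kcal/mol below the complex of the two partners, with 1.88 Å for C9-C5 (bond order 0.77), 1.94 Å for N6-C2 (0.73). The point at 74% of that stretch is not the path's end: its energy stands 49.5 kcal/mol above the minimum at the product end of the path. I close with a reaction energy that comes to -63.1 kcal/mol in electronic energy between the minima at the two ends of the path at B3LYP-D3(BJ)/def2-SVP in the gas phase.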